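Student: How high is the barrier of this step, and how far does that number differ from level to level?

Tutor: Start with the drawing, `N#C[C:5]1=[CH:4][CH:6]=[CH:2]C1.C[C:8](c1ncco1)=[S:1]>>C[C@:8]1(c2ncco2)[C@@H:2]2C[C@@:5](C#N)([CH:4]=[CH:6]2)[S:1]1`. In the five-membered carbon ring, C5 carries the cyano group and stands next to the ring methylene. C2 stands on the other side of that methylene and carries a hydrogen and no other group. In the second molecule, C8 carries a methyl group and a five-membered ring holding nitrogen and oxygen, and it is double-bonded to S1.

As drawn, from left to right, this step is a hetero-Diels-Alder reaction of a diene with a thiocarbonyl compound. Two bonds form, C2-C8 and C5-S1. C8-S1 drops to a single bond, C4-C5 and C2-C6 drop to single bonds, and C6-C4 rises to a double bond. At the saddle point the reacting atoms form a ring of six atoms, and the transition state is endo.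

The saddle point and the minima on both sides were optimised at B3LYP-D3(BJ)/def2-SVP; each other level here is a single point on those geometries. What is open? How high is the barrier at the geometry's own level, what reaction energy comes with it, and what do the other levels make of these two values?

A word on the convention: unless something else is named, barriers are counted from the separated molecules and given in electronic energy, in the gas phase, at B3LYP-D3(BJ)/def2-SVP. The calculation gives a 6.3 kcal/mol barrier at B3LYP-D3(BJ)/def2-SVP in the gas phase, in electronic energy, above the separated molecules. Beside it stands a -16.7 kcal/mol reaction energy at B3LYP-D3(BJ)/def2-SVP in the gas phase, in electronic energy, between the separate, relaxed molecules of the two sides.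

What happens when the basis set changes and the rest of the level's name stays? Take B3LYP-D3(BJ)/def2-TZVP. The step here has a 10.3 kcal/mol barrier at B3LYP-D3(BJ)/def2-TZVP//B3LYP-D3(BJ)/def2-SVP in the gas phase, in electronic energy, above the separated molecules. Alongside it comes a -11.6 kcal/mol reaction energy at B3LYP-D3(BJ)/def2-TZVP//B3LYP-D3(BJ)/def2-SVP in the gas phase, in electronic energy, between the separate, relaxed molecules of the two sides. Set against B3LYP-D3(BJ)/def2-SVP, B3LYP-D3(BJ)/def2-TZVP//B3LYP-D3(BJ)/def2-SVP raises the barrier, counted from the separated molecules, by 4.0 kcal/mol; both barriers are in electronic energy in the gas phase.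

And with another basis set, what does B3LYP-D3(BJ)/6-31G(d) make of the step? This single point yields a 7.2 kcal/mol barrier at B3LYP-D3(BJ)/6-31G(d)//B3LYP-D3(BJ)/def2-SVP in the gas phase, in electronic energy, above the separated molecules. With it goes a -15.6 kcal/mol reaction energy at B3LYP-D3(BJ)/6-31G(d)//B3LYP-D3(BJ)/def2-SVP in the gas phase, in electronic energy, between the separate, relaxed molecules of the two sides. Set against B3LYP-D3(BJ)/def2-SVP, B3LYP-D3(BJ)/6-31G(d)//B3LYP-D3(BJ)/def2-SVP moves the barrier, counted from the separated molecules, by 0.9 kcal/mol: the two values count as about the same; both barriers are in electronic energy in the gas phase.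

Now another functional on that basis set: what of B3LYP/6-31G(d)? The step now shows a 19.3 kcal/mol barrier at B3LYP/6-31G(d)//B3LYP-D3(BJ)/def2-SVP in the gas phase, in electronic energy, above the separated molecules. Next to it stands a -3.9 kcal/mol reaction energy at B3LYP/6-31G(d)//B3LYP-D3(BJ)/def2-SVP in the gas phase, in electronic energy, between the separate, relaxed molecules of the two sides. Set against B3LYP-D3(BJ)/def2-SVP, B3LYP/6-31G(d)//B3LYP-D3(BJ)/def2-SVP raises the barrier, counted from the separated molecules, by 13.0 kcal/mol; both barriers are in electronic energy in the gas phase.

Last, a different functional on the basis set of the geometry: what of ωB97X-D/def2-SVP? Here the step has a 10.2 kcal/mol barrier at ωB97X-D/def2-SVP//B3LYP-D3(BJ)/def2-SVP in the gas phase, in electronic energy, above the separated molecules. Its partner value is a -22.3 kcal/mol reaction energy at ωB97X-D/def2-SVP//B3LYP-D3(BJ)/def2-SVP in the gas phase, in electronic energy, between the separate, relaxed molecules of the two sides. Set against B3LYP-D3(BJ)/def2-SVP, ωB97X-D/def2-SVP//B3LYP-D3(BJ)/def2-SVP raises the barrier, counted from the separated molecules, by 3.9 kcal/mol; both barriers are in electronic energy in the gas phase. Outside that comparison, ωB97M-V/def2-TZVP, which benchmarks usually find more accurate, gives this step a barrier of 9.9 kcal/mol and a reaction energy of -23.2 kcal/mol on the same geometries.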